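`O=c1o[c:7](C(F)(F)F)[cH:2][cH:3][cH:9]1.CO[C:6]#[CH:8]>>CO[C:6]1=[CH:8][C@@:7]2(C(F)(F)F)OC(=O)[C@@H:9]1[CH:3]=[CH:2]2`

`C[c:7]1oc(=O)[cH:9][cH:3][cH:2]1.CO[C:6]#[CH:8]>>CO[C:6]1=[CH:8][C@:7]2(C)OC(=O)[C@H:9]1[CH:3]=[CH:2]2`

Each of the two reactions drawn here, read from left to right, is a Diels-Alder reaction of a 2-pyrone with an alkyne.

The single change between the two structures is the group on C7 of the pyrone: a trifluoromethyl group in the trifluoromethyl member, a methyl group in the methyl member. Everything else in the drawings is shared. Each pyrone is a six-membered ring of five carbons and one oxygen, with a carbonyl group on a carbon next to that ring oxygen. C7 is the other ring neighbour of the oxygen, and C2, C3 and C9 complete the ring back to the carbonyl carbon. The diene unit runs from C7 through C2 and C3 to C9. The partner in both members is an alkyne with a methoxy group on C6 and a hydrogen on C8. Two bonds form: C9-C6 and C7-C8. No bond is drawn as breaking. C2-C7 and C9-C3 drop to single bonds, C3-C2 rises to a double bond, and the triple bond C6-C8 becomes a double bond. The changed group sits directly on a reacting atom: C7 gains the bond C7-C8. Each product is a bicyclic lactone with C7 and C9 as bridgeheads. The bridges between them are the lactone unit of ring oxygen and carbonyl carbon, the C3-C2 double bond, and the C6-C8 double bond, with the methoxy group on C6.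

Each structure is the one optimised in the gas phase, with the solvent model added by a single-point calculation; a gap is called only where it is larger than 1.0 kcal/mol; the numbers compared are electronic energies at B3LYP-D3(BJ)/def2-SVP; either member's barrier starts from the separated molecules. In the gas phase the calculation gives 16.8 kcal/mol for the trifluoromethyl member and 19.2 kcal/mol for the methyl member: the trifluoromethyl member has the lower barrier, by 2.4 kcal/mol. The trifluoromethyl member comes to a barrier of 18.6 kcal/mol in a conductor-like polarizable continuum model of acetonitrile, the methyl member to one of 20.7 kcal/mol; the trifluoromethyl member's is the lower by 2.1 kcal/mol. The barriers move by +1.8 kcal/mol for the trifluoromethyl member and by +1.5 kcal/mol for the methyl member between the gas phase and the conductor-like model of acetonitrile; the methyl member's barrier less the trifluoromethyl member's makes a gap of +2.4 kcal/mol before the change and of +2.1 kcal/mol after, a move of 0.3 kcal/mol. Among 550 counted pairs that 320 reactions of the class form, the sizes of the moves have these medians: 1.2 kcal/mol for a barrier, 0.5 kcal/mol for a gap; for eight of ten gaps the move is 0.9 kcal/mol or less; 355 of the pairs have a gap that is called in the gas phase: in the conductor-like model of acetonitrile the order is kept in 319 of these, turned round in none and too close to call in 36; this pair is one of those counted. As for a further pair of this class, the gap in the gas phase carries over to the conductor-like model of acetonitrile as it is, within 0.9 kcal/mol in eight cases of ten; against a gap's 0.5 kcal/mol, a barrier's own median move is 1.2 kcal/mol: twice as much or more; how true the continuum model is lies outside these numbers. This pair's own move of the gap, 0.3 kcal/mol, lies within the 0.9 kcal/mol that covers eight cases of ten; the pair's order holds: the trifluoromethyl member has the lower barrier in the gas phase and in the conductor-like model of acetonitrile.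

How often such an estimate holds was counted on some computed cases of the class; for further cases it may hold less often.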